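In `Br[C:2]#[N+:3][O-:5].O=C1C=CC(=O)[CH:8]=[C:4]1Cl>>O=C1C=CC(=O)[C@@H:8]2[C:2](Br)=[N:3][O:5][C@:4]12Cl` two bonds have to be made, C2-C8 and O5-C4. No bond has to break outright. The remaining changes are changes of bond order as drawn: C2-N3 is a triple bond in the nitrile oxide `[O-][N+]#CBr` and a double bond in the product, and C8-C4, a double bond in the quinone `O=C1C=CC(=O)C(Cl)=C1`, drops to a single bond.

The nitrile oxide is a short chain. Bromine stands on C2, C2 is joined to N3, and N3 is joined to O5. N3 carries a formal plus charge and O5 a formal minus charge. The two ends of the chain, C2 and O5, are the atoms that take up the new bonds.

The quinone is a six-membered ring with two carbonyl groups facing each other across it and two carbon-carbon double bonds between them. One of these double bonds carries hydrogen at both ends and is drawn unchanged in the product. The other joins C4, which bears the chlorine, to C8, which bears a hydrogen, and this is the one that reacts. Each of C4 and C8 stands next to a carbonyl carbon.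

The pairing of the ends is fixed by the drawn product: C2 is joined to C8, and O5 to C4. C4 then has four single bonds, to oxygen, chlorine and two carbons. C8 has four as well, to three carbons and its hydrogen. C2 keeps its bromine, and O5 now links N3 to C4. The formal charges on N3 and O5 are gone.

The product has a new ring of five atoms, C2, N3, O5, C4 and C8, fused to the six-membered ring, which retains both carbonyl groups.

C2-C8 and O5-C4 form in the same step, and at its transition state the reacting atoms make up a ring of five atoms. How high is that step?

Energies are electronic, at B3LYP-D3(BJ)/def2-SVP; the barrier is counted from the complex of the two partners; each number in a solvent rests on single points at the gas-phase geometries and is set against the gas phase; 0.5 kcal/mol or less counts as about the same. For this step the calculation gives a barrier of 11.1 kcal/mol in the gas phase. For acetonitrile, the conductor-like model raises the barrier by 0.3 kcal/mol; SMD raises it by 0.1 kcal/mol: both count as about the same as in the gas phase. For toluene, the conductor-like model raises the barrier by 0.2 kcal/mol; SMD raises it by 0.3 kcal/mol: both count as about the same as in the gas phase. In the conductor-like model the barrier comes out about the same in acetonitrile and in toluene: 0.1 kcal/mol apart. By charge is meant the IAO charge. The labelled atoms are C2, N3 and O5 of the nitrile oxide and C4 and C8 of the quinone; at them C2-C8 and O5-C4 form, C2-N3 drops to a double bond and C8-C4 drops to a single bond. The labelled atoms bear 0.24 e less charge, whatever its sign, at the transition state than at the reactant end of the path. Of every 100 steps computed alike whose labelled atoms bear over 0.10 e less charge, signs aside, at the transition state, acetonitrile in the conductor-like model lowers the barrier in 30, leaves it about the same in 35 and raises it in 35: this step is one of the 35 with about the same barrier; in SMD acetonitrile leaves this step's barrier about the same.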